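`C/[CH:9]=[CH:2]/[CH2:5][CH2:4]/[CH:8]=[CH:7]/c1ccco1>>C[C@@H:9]([CH:2]=[CH2:5])[C@@H:7](c1ccco1)[CH:8]=[CH2:4]`

`C/[CH:9]=[CH:2]/[CH2:5][CH2:4]/[CH:8]=[CH:7]/C(N)=O>>C[C@@H:9]([CH:2]=[CH2:5])[C@@H:7](C(N)=O)[CH:8]=[CH2:4]`

Read from left to right, both reactions drawn here are of one class: each is a Cope rearrangement.

The single change between the two structures is the group on C7: the 2-furyl member bears a furan ring there, joined through the ring carbon next to the ring oxygen, and the carbamoyl member bears a carbamoyl group, joined through its carbonyl carbon. C7 is itself a reacting atom, one that gains a bond, and the changed group stands directly on it. Each reactant is an open-chain diene whose six reacting carbons run C9, C2, C5, C4, C8, C7 in a row, with a double bond at each end of the chain, both drawn trans, and with two methylene carbons, C5 and C4, in the middle. C9 carries a methyl group in both members. In both reactions C9-C7 forms and C5-C4 breaks; C2-C5 rises to a double bond, C4-C8 rises to a double bond, C9-C2 drops to a single bond and C8-C7 drops to a single bond. Each product is an open-chain diene with two vinyl groups, one made up of C2 and C5, the other of C8 and C4. In each product C9 and C7 are neighbouring stereocentres, C9 bearing the methyl group and C7 the changed group.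

The kind of energy and the medium stay the same throughout: electronic energy, in the gas phase; both levels use one set of geometries, optimised at B3LYP-D3(BJ)/def2-SVP; the two barriers have the same kind of zero: the reactant at its lowest located minimum; no lower barrier is named where the two lie within 1.0 kcal/mol.

For the 2-furyl member the barrier at B3LYP-D3(BJ)/def2-SVP is 34.3 kcal/mol, for the carbamoyl member it is 32.1 kcal/mol, a gap of 2.2 kcal/mol with the carbamoyl member as the lower.

At B3LYP-D3(BJ)/def2-TZVP the barrier is 33.8 kcal/mol for the 2-furyl member and 32.3 kcal/mol for the carbamoyl member, a gap of 1.5 kcal/mol with the carbamoyl member as the lower.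

The 2-furyl member's barrier moves by -0.5 kcal/mol from B3LYP-D3(BJ)/def2-SVP to B3LYP-D3(BJ)/def2-TZVP, the carbamoyl member's by +0.2 kcal/mol; with its sign, as the carbamoyl member's barrier less the 2-furyl member's, the gap reads -2.2 kcal/mol and then -1.5 kcal/mol: a move of 0.7 kcal/mol.

Across 249 counted pairs of 192 reactions in this class, the same change of level moves a barrier by 0.4 kcal/mol in the median and a pair's gap by 0.3 kcal/mol, sizes without sign; eight of ten gaps move by 0.6 kcal/mol or less; the order that is called at B3LYP-D3(BJ)/def2-SVP, in 150 pairs, stands at B3LYP-D3(BJ)/def2-TZVP in 140, is turned round in none and is too close to call in 10; the count takes in this pair too.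

Where a further pair of the class comes in, the gap at B3LYP-D3(BJ)/def2-TZVP is estimated as the gap at B3LYP-D3(BJ)/def2-SVP, plus or minus 0.6 kcal/mol in eight cases of ten; against a gap's 0.3 kcal/mol, a barrier's own median move is 0.4 kcal/mol: more, but not twice as much; how true either level is lies outside these numbers.

For this pair the gap's move is 0.7 kcal/mol: beyond the 0.6 kcal/mol that covers eight cases of ten; and the order stands: the lower barrier is the carbamoyl member's at B3LYP-D3(BJ)/def2-SVP and at B3LYP-D3(BJ)/def2-TZVP.

How often such an estimate holds was counted on some computed cases of the class; for further cases it may hold less often.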